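A: Take the groups around the reacting atoms in `C[C:8]([O:1][CH2:9][C:6](c1ccc(C#N)cc1)=[CH2:4])=[S:5]>>C[C:8](=[O:1])[S:5][CH2:4][C:6](c1ccc(C#N)cc1)=[CH2:9]`. On the left, C8 carries a methyl group, a single bond to O1 and a double bond to S5. O1 is bonded to the methylene carbon C9, and C9 to C6. C6 carries a benzene ring with a cyano group on it and a double bond to the terminal methylene carbon C4.

B: A chain of six atoms, then: S5, C8, O1, C9, C6, C4. What does the right-hand side ask of them?

A: S5-C4 forms and O1-C9 breaks. C8-O1 rises to a double bond and S5-C8 drops to a single bond. C9-C6 rises to a double bond and C6-C4 drops to a single bond. On the right, C4 is the methylene carbon on S5 and C9 is the terminal methylene carbon. The methyl group stays on C8, and the ring with its cyano group stays on C6.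

B: How is the step classed?

A: As drawn, from left to right, this step is a concerted [3,3] rearrangement of an O-allylic thiono compound to the S-allylic thiolo compound.

B: Let us follow the path. On what footing do we count?

A: Barriers are counted from the minimum at the reactant end of the path; unless something else is named they are given in electronic energy, in the gas phase, at B3LYP-D3(BJ)/def2-SVP. For the changing bonds, bond orders are Wiberg bond orders in the IAO basis. Along the path the bonds change in one stage.

B: Which atoms do we watch?

A: S5 and C4 for the new bond, O1 and C9 for the one that breaks. 5% into the stretch of the path in which the bonds change, the electronic energy at B3LYP-D3(BJ)/def2-SVP in the gas phase stands at 19.9 kcal/mol above the minimum at the reactant end of the path; S5-C4 is 2.73 Å long (bond order 0.08), O1-C9 is 1.52 Å long (0.83).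

B: Where does the transition state lie?

A: The transition state comes at 33% of the stretch of the path in which the bonds change. The reacting atoms form a ring of six atoms there, in a chair.

B: How high does the path go at that place?

A: The climb comes out as a barrier of 28.9 kcal/mol in electronic energy above the minimum at the reactant end of the path at B3LYP-D3(BJ)/def2-SVP in the gas phase. Beside it stands a barrier of 32.5 kcal/mol in electronic energy above the minimum at the reactant end of the path at ωB97M-V/def2-TZVP//B3LYP-D3(BJ)/def2-SVP in the gas phase.

B: And how far have the two bonds changed at that place?

A: The two forming and breaking bonds have made 41% of their change in bond order at the transition state, on average: by that measure (under 40% early, over 60% late) it is central; where it lies on the way, in per cent of the stretch, is another measure.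

B: What do S5-C4 and O1-C9 look like beyond the saddle point?

A: 52% into the stretch of the path in which the bonds change, the electronic energy at B3LYP-D3(BJ)/def2-SVP in the gas phase stands at 25.2 kcal/mol above the minimum at the reactant end of the path; S5-C4 is 2.41 Å long (bond order 0.55), O1-C9 is 2.10 Å long (0.20). The point at 52% of that stretch is not the path's end: its energy stands 37.0 kcal/mol above the minimum at the product end of the path. The calculation gives a reaction energy of -11.8 kcal/mol in electronic energy between the minima at the two ends of the path at B3LYP-D3(BJ)/def2-SVP in the gas phase.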